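How far along its path does the saddle point of this step lie, and where does that place it among the steps of its class?

The answer starts from what sits at the reacting atoms in the structures as drawn: `CC(=O)c1ccc([C:5](=[O:1])[CH:3]=[C:10]=[O:6])cc1.CO[C:4]#[CH:9]>>CO[c:4]1[o:1][c:5](-c2ccc(C(C)=O)cc2)[cH:3][c:10](=[O:6])[cH:9]1`. In the alpha-oxoketene, C5 is joined to O1 by a double bond, and beside its link to C3 it carries a phenyl ring. That phenyl ring bears an acetyl group para to C5, and the atoms of the acetyl group take part in none of the bond changes. C3 stands between C5 and C10 and carries one hydrogen. C10 has a double bond on each side, to C3 and to O6, and carries no hydrogen. In the alkyne, C4 and C9 are joined by a triple bond. C4 carries a methoxy group, bonded through its oxygen, and C9 carries a hydrogen. The two ends of the triple bond thus differ in what they bear: an oxygen on C4, a hydrogen on C9.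

As drawn, from left to right, this step is a [4+2] cycloaddition of an alpha-oxoketene with an alkyne to a 4H-pyran-4-one.

Two bonds form, and they tie the two molecules to each other at both ends of the alkyne. O1-C4 forms between the oxo oxygen and the carbon that bears the methoxy group. C10-C9 forms between the ketene carbon that holds O6 and the alkyne carbon that holds the hydrogen. No bond breaks in this step; the other changes are changes of order. O1-C5 drops to a single bond. C5-C3 rises to a double bond. C3-C10 drops to a single bond. C4-C9 drops to a double bond.

The product holds a six-membered ring of five carbons and one oxygen. Going round it, the atoms run O1, C4, C9, C10, C3, C5 and back to O1. O6 remains on C10 as a ring carbonyl oxygen, the methoxy group remains on C4, and the acetylphenyl group remains on C5. C3 and C9 each keep their hydrogen. C4 now bears two oxygens, O1 in the ring and the methoxy oxygen, and C5 bears O1 and the phenyl ring. Every atom of the two reactants ends up in this one product.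

At B3LYP-D3(BJ)/def2-SVP in the gas phase: electronic energies, counted from the complex of the two partners; a bond's progress is the share made of its change in Wiberg bond order between the path's two ends. 9.1 kcal/mol is the barrier, -67.9 kcal/mol the reaction energy. At the saddle point O1-C4 measures 2.66 Å (bond order 0.02) and C10-C9 measures 2.11 Å (bond order 0.30). On the mean the two forming bonds have come 15% of their way at the saddle point; the 102 steps of its class computed alike show a median of 24%, eight of ten between 15% and 27%: this step lies at the lower edge of that span, within a point of its end. Up to a reaction energy of -58.8 kcal/mol, their median, these steps make up the more downhill half, with saddle points at a median of 21%; the other half at 26%: in this class the bonds have come less far at the saddle points of the more downhill steps; this step is of the more downhill half. From class to class: of the 116 classes computed alike, the third whose median reaction energies are the most downhill (-107.7 kcal/mol to -31.9 kcal/mol) has its classes' saddle points at a median of 27%, the middle third 40%, the third at the uphill end (-6.0 kcal/mol to +37.8 kcal/mol) 51%; this step's class, at -58.8 kcal/mol, is of the first third; for related steps textbooks know this direction, the more downhill the earlier the saddle point, as the Hammond postulate. Over the steps of this step's class the bond in O1-C4's place is the further along at the saddle point in 0 of every 100, the one in C10-C9's place in 81; in 19 the two are level or no call can be made; in this step C10-C9 is the further along. In this step's class the bonds have come within 9 points of the class's median in eight of ten or more of the steps: so much to allow for on a next step of the class; less far the more downhill that next step is.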